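Notes to self on `O[O-:4].C[C@@H:2](c1ccccc1)[Br:5]>>C[C@H:2](c1ccccc1)[O:4]O.[Br-:5]`, starting from what is drawn. The anion `[O-:4]O` carries its formal negative charge on O4, and O4 is bonded to a second oxygen that bears the hydrogen. The other partner is `C[C@H:2]([Br:5])c1ccccc1`. Its C2 is a stereocentre holding four different things: a methyl group, a phenyl ring, a hydrogen and Br5. In the products, `C[C@@H:2]([O:4]O)c1ccccc1` and `[Br-:5]`, the methyl group, the phenyl ring and the hydrogen are still on C2, the oxygen-oxygen link is untouched, and the negative charge now sits on Br5. The stereo descriptor at C2 is written the other way round in the product.

Only two bonds change. O4-C2 forms. C2-Br5 breaks. Both involve the same carbon, so the whole event happens at C2.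

Questions to carry along the path. Do the two bonds change at one pace, or does one of them run in front of the other? Where on the path does the transition state sit? How high is the barrier? Where do the atoms stand at the product end?

Conventions, said once so I do not have to look them up again: energies are given in electronic energy at B3LYP-D3(BJ)/ma-def2-SVP (with p functions on hydrogen) in a conductor-like polarizable continuum model of acetonitrile, unless something else is named, and a barrier is counted from the complex of the two partners; the geometries were optimised in that medium too. Also, the bond orders are of Wiberg's kind, in the IAO basis.

On the sequence of the two bonds, along the path O4-C2 lags behind C2-Br5. To pin that down by position, C2-Br5 is half changed at 37% of the stretch of the path in which the bonds change, while O4-C2 is half changed at 63% of that stretch.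

Next question is the location of the saddle point, and in the calculation the transition state comes at 27% of that stretch. The top of the path's own profile corresponds to a 4.1 kcal/mol barrier in electronic energy above the complex of the two partners at B3LYP-D3(BJ)/ma-def2-SVP (with p functions on hydrogen) in a conductor-like polarizable continuum model of acetonitrile. A single-point check on the same geometries yields a 6.4 kcal/mol barrier in electronic energy above the complex of the two partners at ωB97M-V/def2-TZVP//B3LYP-D3(BJ)/ma-def2-SVP (with p functions on hydrogen) in a conductor-like polarizable continuum model of acetonitrile.

Now walk past the saddle point and look at C2 around the middle of the stretch, comparing how strongly it is held by the oxygen on one side and by the bromine on the other. The thing to read is the pair of bond orders, side by side with the two distances. Computed there: 48% into the stretch of the path in which the bonds change, the electronic energy at B3LYP-D3(BJ)/ma-def2-SVP (with p functions on hydrogen) in a conductor-like polarizable continuum model of acetonitrile stands at 1.0 kcal/mol above the complex of the two partners; O4-C2 is 2.32 Å long (bond order 0.30), C2-Br5 is 2.58 Å long (0.30).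

What remains is the product end. Things to look at: the length of the new carbon-oxygen bond, what is left between C2 and the departing bromide, and where the energy stands. At the end of the walk, 100% into that stretch the energy stands at -29.0 kcal/mol; O4-C2 is 1.57 Å long (bond order 0.82), C2-Br5 is 3.10 Å long (0.02).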